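Which of the many numbers quoted for this step is "the barrier", and how high is it?

Let us begin with the reaction as drawn: `c1cc([C:2]([CH:8]=[C:4]=[O:3])=[O:10])ccn1.C[CH:7]=[O:1]>>C[C@H:7]1[O:10][C:2](c2ccncc2)=[CH:8][C:4](=[O:3])[O:1]1`. The ketene carbon C4 carries O3 and is joined to C8. C8 bears one hydrogen and links to the ketone carbon C2. C2 holds O10 and a pyridyl ring. In the partner, C7 carries a methyl group and a hydrogen and is double-bonded to O1. Two bonds form: O10-C7 and C4-O1. C2-C8 rises to a double bond. O10-C2, C8-C4 and C7-O1 each drop to a single bond. The product holds a six-membered ring with two oxygens in it.

As drawn, from left to right, this step is a [4+2] cycloaddition of an alpha-oxoketene with a carbonyl compound to a 1,3-dioxin-4-one.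

From these structures the forecaster reasoned that C4 would be attacked in the plane of the ketene. It expected charge to flow from O1 into C4. It expected O10 to ease the positive character developing at C7. The forecaster reasoned that the methyl group on C7 would help C7 carry that character. It reasoned that the pyridyl group on C2 would temper O10 slightly. The forecaster judged that these two effects would balance. The forecaster reasoned that trading the pi bonds of the ketene and the aldehyde for two sigma bonds to oxygen would release energy. It expected the lost conjugation of the ketene to take back part of that. It reasoned that reversion of such a ring on heating would also limit the gain.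

Time to put energies on this. Unless something else is named, an energy here is an electronic energy at ωB97M-V/def2-TZVP on geometries from B3LYP-D3(BJ)/def2-SVP in the gas phase, and a barrier is counted from the separated molecules. The starting value is a barrier in electronic energy above the separated molecules at ωB97M-V/def2-TZVP//B3LYP-D3(BJ)/def2-SVP in the gas phase that comes to 2.0 kcal/mol. The blind forecast of 11.0 kcal/mol for the barrier in electronic energy above the separated molecules at ωB97M-V/def2-TZVP//B3LYP-D3(BJ)/def2-SVP in the gas phase came out 9.0 kcal/mol too high.

Now we climb the ladder of energy kinds. The next rung is a barrier in electronic energy with zero-point energy above the separated molecules at ωB97M-V/def2-TZVP//B3LYP-D3(BJ)/def2-SVP in the gas phase that comes to 3.7 kcal/mol. Beyond it stands a barrier in enthalpy above the separated molecules at ωB97M-V/def2-TZVP//B3LYP-D3(BJ)/def2-SVP in the gas phase that comes to 3.1 kcal/mol.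

The free energy of activation is the difference in Gibbs free energy between the saddle point and the starting point, the quantity that enters the rate of a step.

The calculation first offers a barrier in free energy (harmonic, 1 atm) above the separated molecules at ωB97M-V/def2-TZVP//B3LYP-D3(BJ)/def2-SVP in the gas phase that comes to 16.2 kcal/mol. A different treatment of the low modes brings a barrier in free energy (low modes after Grimme, 1 atm) above the separated molecules at ωB97M-V/def2-TZVP//B3LYP-D3(BJ)/def2-SVP in the gas phase that comes to 16.6 kcal/mol. A change of standard state brings a barrier in free energy (harmonic, 1 M) above the separated molecules at ωB97M-V/def2-TZVP//B3LYP-D3(BJ)/def2-SVP in the gas phase that comes to 14.3 kcal/mol. The last rung is a barrier in free energy (low modes after Grimme, 1 M) above the separated molecules at ωB97M-V/def2-TZVP//B3LYP-D3(BJ)/def2-SVP in the gas phase that comes to 14.7 kcal/mol.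

So far every count began at the separated molecules. The minimum at the reactant end of the path is a second starting point, and there we find a barrier in electronic energy above the complex of the two partners at ωB97M-V/def2-TZVP//B3LYP-D3(BJ)/def2-SVP in the gas phase that comes to 7.8 kcal/mol. From that same minimum the free-energy count shows a barrier in free energy (harmonic, 1 M) above the complex of the two partners at ωB97M-V/def2-TZVP//B3LYP-D3(BJ)/def2-SVP in the gas phase that comes to 12.5 kcal/mol. How far apart do the two zeros lie? Counted from the complex of the two partners the barrier in electronic energy at B3LYP-D3(BJ)/def2-SVP in the gas phase is 7.6 kcal/mol higher than counted from the separated molecules. One caution: in a basis of this size each partner borrows the other's basis functions once the two are close, which lowers the complex and the transition state by a few kcal/mol against the separated molecules (basis-set superposition).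

Last comes where the step leads. The step has a reaction energy in electronic energy between the minima at the two ends of the path at ωB97M-V/def2-TZVP//B3LYP-D3(BJ)/def2-SVP in the gas phase that comes to -27.1 kcal/mol. The same step shows a reaction energy in electronic energy between the minima at the two ends of the path at B3LYP-D3(BJ)/def2-SVP in the gas phase that comes to -27.0 kcal/mol. The separated molecules give a reaction energy in electronic energy between the separate, relaxed molecules of the two sides at ωB97M-V/def2-TZVP//B3LYP-D3(BJ)/def2-SVP in the gas phase that comes to -33.0 kcal/mol. The blind forecast of -21.0 kcal/mol for the reaction energy in electronic energy between the separate, relaxed molecules of the two sides at ωB97M-V/def2-TZVP//B3LYP-D3(BJ)/def2-SVP in the gas phase came out 12.0 kcal/mol too high.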